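`CCc1ccc[n:6][c:7]1[N:1]=[N+:2]=[N-:8]>>CCc1ccc[n:6]2[c:7]1[n:1][n:2][n:8]2`

`CC(=O)N(C)c1ccc[n:6][c:7]1[N:1]=[N+:2]=[N-:8]>>CC(=O)N(C)c1ccc[n:6]2[c:7]1[n:1][n:2][n:8]2`

The pair shown is made of two reactions of a single class: each time, from left to right as drawn, an azide-tetrazole ring closure.

The ethyl member and the acetyl(methyl)amino member differ at one position: the ring carbon next to C7 carries an ethyl group, bound through its methylene carbon, in the ethyl member, and an acetyl(methyl)amino group, bound through its nitrogen, in the acetyl(methyl)amino member. On the left-hand side of each reaction stands a six-membered pyridine ring with the ring nitrogen N6 and, on its neighbour C7, an azide chain of N1, N2 and the terminal N8, attached through N1; N2 carries a formal positive charge and N8 a formal negative one. On the right-hand side stands one fused bicycle with no formal charges: a five-membered tetrazole ring of N6, C7, N1, N2 and N8 shares the atoms N6 and C7 with the six-membered ring. The right-hand side has one bond that the left-hand side has not, N6-N8, which closes that ring between the ring nitrogen and the end of the chain. The drawing marks no bond as gone. The changed group sits on neither atom of the new bond. On both sides it is attached next to C7, the carbon that bears N1, and C7 lies between it and N6.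

Lower means more negative or less positive, and a lower member is named only where the two differ by more than 1.0 kcal/mol; the structures of reactants and products were optimised once, at B3LYP-D3(BJ)/def2-SVP, and both levels use them; either member's reaction energy is a difference between the reactant and the product, each at its lowest located minimum: right-hand side less left-hand side; gas phase and electronic energy are common to the four reaction energies. At B3LYP/def2-SVP the reaction energy of the ethyl member is 0.2 kcal/mol and that of the acetyl(methyl)amino member 1.1 kcal/mol: too close to call, the difference being 0.9 kcal/mol. The reaction energies at B3LYP-D3(BJ)/def2-SVP are -0.3 kcal/mol (the ethyl member) and 1.1 kcal/mol (the acetyl(methyl)amino member): a difference of 1.4 kcal/mol, and the ethyl member lies lower. Run the acetyl(methyl)amino member's reaction forwards and the ethyl member's backwards, on paper: the energy of that exchange is the acetyl(methyl)amino member's reaction energy less the ethyl member's. As the level changes, the ethyl member's reaction energy shifts by -0.5 kcal/mol, the acetyl(methyl)amino member's by 0.0 kcal/mol; that takes the difference from +0.9 kcal/mol to +1.4 kcal/mol: a change of 0.5 kcal/mol. In this class, where 447 pairs of 391 reactions are counted, the median sizes are 0.7 kcal/mol for the shift of a reaction energy and 0.1 kcal/mol for the change of a difference; in eight pairs out of ten the change stays at 0.1 kcal/mol or less; ranking is possible at B3LYP/def2-SVP for 166 pairs: at B3LYP-D3(BJ)/def2-SVP the ranking comes out the same in 159, opposite in none, too close to call in 7; this pair is one of the pairs counted for the class. For a pair of the class that was not counted, the difference at B3LYP/def2-SVP serves as the estimate at B3LYP-D3(BJ)/def2-SVP, to within 0.1 kcal/mol eight times out of ten; the ranking is kept in 159 of 166 ranked pairs; a difference changes by 0.1 kcal/mol in the median, a reaction energy on its own shifts by 0.7 kcal/mol: at least twice as much; the 0.1 kcal/mol reflects how the differences scatter, not how accurate either level is. Held against that rule, this pair's difference changes by 0.5 kcal/mol, outside the rule's 0.1 kcal/mol; the call is too close at B3LYP/def2-SVP; at B3LYP-D3(BJ)/def2-SVP the lower reaction energy belongs to the ethyl member.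

How often such an estimate holds was counted on some computed cases of the class; for further cases it may hold less often.

The reaction energies are better taken from ωB97M-V/def2-TZVP, which on the same geometries gives -4.0 kcal/mol for the acetyl(methyl)amino member and -6.1 kcal/mol for the ethyl member. In electronic energy the step for the acetyl(methyl)amino member is therefore downhill, not uphill.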